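I start with the drawing. The dipole is `COC(=O)[N-:3][N+:8](C)=[CH2:6]`. N3 carries the formal negative charge and bears the methoxycarbonyl group. N8 carries the formal positive charge and a methyl group. C6 is an unsubstituted methylene end. The partner is `C[CH:5]=[CH2:1]`. C1 is its methylene end, and C5 bears a methyl group.

I pair the ends. C6-C1 forms. N3-C5 forms. Two new bonds join three atoms of the dipole to two of the alkene, so a five-membered ring closes: `COC(=O)[N:3]1[C@H:5](C)[CH2:1][CH2:6][N:8]1C`. C6-N8 drops to a single bond. C1-C5 drops to a single bond. The formal charges are gone in the product. The shape of the saddle point is endo.

Before any number, I note what a forecaster made of these structures alone. The forecaster reasoned that the ester group on the negative nitrogen spreads out its charge, and that this should make the dipole more stable and the climb greater. It reasoned that the alkene offers no polar help. It thought that the methyl group on the carbon taking the nitrogen would add some cost. For the reaction energy, the forecaster argued that trading two pi bonds for two sigma bonds and cancelling the charge separation should release a lot of energy. It expected the lost delocalisation of the dipole and the closing of the ring to take some of that back.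

Now I need a convention: energies are given in electronic energy at ωB97M-V/def2-TZVP//B3LYP-D3(BJ)/def2-SVP in the gas phase, unless something else is named, and a barrier is counted from the separated molecules. With that fixed, the saddle point has a barrier in electronic energy above the separated molecules at ωB97M-V/def2-TZVP//B3LYP-D3(BJ)/def2-SVP in the gas phase that comes to 6.5 kcal/mol. On the climb, the blind forecast of 19.0 kcal/mol for the barrier in electronic energy above the separated molecules at ωB97M-V/def2-TZVP//B3LYP-D3(BJ)/def2-SVP in the gas phase lies 12.5 kcal/mol over the calculated value. The ring product comes with a reaction energy in electronic energy between the separate, relaxed molecules of the two sides at ωB97M-V/def2-TZVP//B3LYP-D3(BJ)/def2-SVP in the gas phase that comes to -52.6 kcal/mol. The blind forecast of -36.0 kcal/mol for the reaction energy in electronic energy between the separate, relaxed molecules of the two sides at ωB97M-V/def2-TZVP//B3LYP-D3(BJ)/def2-SVP in the gas phase lies 16.6 kcal/mol over the calculated value.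

Next question: from where do I count? I take the other starting point and get a barrier in electronic energy above the complex of the two partners at ωB97M-V/def2-TZVP//B3LYP-D3(BJ)/def2-SVP in the gas phase that comes to 11.5 kcal/mol. The geometry's own level has both zeros too: counted from the complex of the two partners the barrier in electronic energy at B3LYP-D3(BJ)/def2-SVP in the gas phase is 6.9 kcal/mol higher than counted from the separated molecules. The depth of the complex is no sharp number here: in a double-zeta basis close partners borrow each other's basis functions, and that lowers both the complex and the transition state by a few kcal/mol against the separated molecules.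

Then I keep the geometries and change the level. I find that with the saddle point and the minima on both sides kept as optimised at B3LYP-D3(BJ)/def2-SVP, the barrier in electronic energy above the separated molecules in the gas phase comes to 0.7 kcal/mol at B3LYP-D3(BJ)/def2-SVP, 9.0 kcal/mol at B3LYP/6-31G(d), 3.8 kcal/mol at PBE0-D3(BJ)/def2-TZVP, 2.9 kcal/mol at ωB97X-D/def2-SVP and 6.5 kcal/mol at ωB97M-V/def2-TZVP. As shifts, in electronic energy in the gas phase, the change from B3LYP-D3(BJ)/def2-SVP to B3LYP/6-31G(d)//B3LYP-D3(BJ)/def2-SVP raises the barrier, counted from the separated molecules, by 8.3 kcal/mol. Likewise, in electronic energy in the gas phase, the change from B3LYP-D3(BJ)/def2-SVP to PBE0-D3(BJ)/def2-TZVP//B3LYP-D3(BJ)/def2-SVP raises the barrier, counted from the separated molecules, by 3.1 kcal/mol. And in electronic energy in the gas phase, the change from B3LYP-D3(BJ)/def2-SVP to ωB97X-D/def2-SVP//B3LYP-D3(BJ)/def2-SVP raises the barrier, counted from the separated molecules, by 2.2 kcal/mol.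

The medium comes at the end. For toluene, going from the gas phase to a conductor-like polarizable continuum model of toluene at B3LYP-D3(BJ)/def2-SVP, in electronic energy, raises the barrier, counted from the separated molecules, by 1.8 kcal/mol, and going from the gas phase to the SMD (solvation model based on density) continuum model of toluene at B3LYP-D3(BJ)/def2-SVP, in electronic energy, raises the barrier, counted from the separated molecules, by 1.1 kcal/mol. For acetonitrile, going from the gas phase to a conductor-like polarizable continuum model of acetonitrile at B3LYP-D3(BJ)/def2-SVP, in electronic energy, raises the barrier, counted from the separated molecules, by 3.3 kcal/mol, and going from the gas phase to the SMD (solvation model based on density) continuum model of acetonitrile at B3LYP-D3(BJ)/def2-SVP, in electronic energy, raises the barrier, counted from the separated molecules, by 2.5 kcal/mol.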